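`C[Si](C)(C)C[C:9]1=[CH:5][C@H:6]2O[C@@H:4]1[CH:1]=[CH:8]2>>C[Si](C)(C)C[C:9]#[CH:5].o1[cH:6][cH:8][cH:1][cH:4]1`

`F[C:9]1=[CH:5][C@H:6]2O[C@@H:4]1[CH:1]=[CH:8]2>>F[C:9]#[CH:5].o1[cH:6][cH:8][cH:1][cH:4]1`

The pair shown is made of two reactions of a single class: each time, from left to right as drawn, a retro-Diels-Alder loss of an alkyne from a 7-oxanorbornadiene to a furan.

Both reactions share their bicyclic frame and their furan. In each, the left-hand side holds a single molecule: a six-membered carbon ring of C9, C5, C6, C8, C1 and C4, with an oxygen atom bridging C4 and C6. The right-hand side of each holds two molecules: furan, whose ring consists of C6, C8, C1, C4 and that oxygen atom, and a terminal alkyne built on C9 and C5. In both reactions C6-C5 and C4-C9 are lost, and no bond appears between atoms that were unconnected on the left. C9-C5 is double on the left and triple on the right. C6-C8 rises to a double bond, as does C1-C4, and C8-C1 drops to a single bond. The one change between the members is the group on C9. In the (trimethylsilyl)methyl member, C9 carries a methylene carbon bearing the trimethylsilyl group; in the fluoro member, C9 carries a fluorine atom. On both sides of each reaction this group stands directly on C9, an atom whose bonds change: an alkene carbon on the left, the substituted alkyne carbon on the right.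

Either member's reaction energy is a difference between the separate, relaxed molecules of the two sides: right-hand side less left-hand side; which member has the lower, that is the more negative, reaction energy is said only for differences above 1.0 kcal/mol; structures are not part of the comparison: reactants and products are those of B3LYP-D3(BJ)/def2-SVP, and so are the harmonic frequencies; neither the level nor the medium changes: each number is a reaction energy at B3LYP-D3(BJ)/def2-SVP in the gas phase; the conditions behind a free energy are an ideal gas at 1 atm for each molecule, and 298.15 K; both reactions split one molecule into two; the entropy gained with the new free motion enters only the free energy, with a minus sign.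

In electronic energy, 11.1 kcal/mol is computed as the reaction energy of the (trimethylsilyl)methyl member, 23.4 kcal/mol as that of the fluoro member; the difference comes to 12.3 kcal/mol, and the lower value belongs to the (trimethylsilyl)methyl member.

The (trimethylsilyl)methyl member has a reaction energy of -6.0 kcal/mol in free energy, the fluoro member one of 8.7 kcal/mol; the difference comes to 14.7 kcal/mol, and the lower value belongs to the (trimethylsilyl)methyl member.

Subtracting the (trimethylsilyl)methyl member's reaction energy from the fluoro member's gives the energy of a formal exchange: the fluoro member's reaction forwards, the (trimethylsilyl)methyl member's backwards.

The step from electronic energy to free energy changes the reaction energy of the (trimethylsilyl)methyl member by -17.1 kcal/mol and that of the fluoro member by -14.7 kcal/mol; with its sign, the difference is +12.3 kcal/mol before and +14.7 kcal/mol after the change, 2.4 kcal/mol apart.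

For 202 counted pairs from 157 reactions of the class, one reaction energy shifts by 15.3 kcal/mol and a pair's difference by 0.3 kcal/mol (median sizes); in eight pairs out of ten the difference changes by 1.3 kcal/mol at most; of 108 pairs with a lower member in electronic energy, that member is still the lower in free energy in 94, the other one in none, and the call is too close in 14; this pair was itself counted for the class.

If a further pair from the class is to be judged, estimate the difference in free energy by the one in electronic energy; eight times out of ten the two lie within 1.3 kcal/mol; the ranking is kept in 94 of 108 ranked pairs; for a single reaction energy the median shift is 15.3 kcal/mol: at least twice a difference's 0.3 kcal/mol; agreement between the two settings is counted; the accuracy of the harmonic treatment is a separate matter.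

Held against that rule, this pair's difference changes by 2.4 kcal/mol, outside the rule's 1.3 kcal/mol; the (trimethylsilyl)methyl member stays the lower member, in electronic energy and in free energy.

How often such an estimate holds was counted on some computed cases of the class; for further cases it may hold less often.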